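`[BH3-:3][NH3+:4].CC(=O)OC[C:8](C(F)F)=[O:5]>>[BH2:3][NH2:4].CC(=O)OC[C@@H:8](C(F)F)[OH:5]`

`[BH3-:3][NH3+:4].FC(F)[C:8](c1ccccc1Cl)=[O:5]>>[BH2:3][NH2:4].FC(F)[C@H:8](c1ccccc1Cl)[OH:5]`

Taken from left to right as drawn, the one reaction is a transfer of two hydrogens from an amine borane to a carbonyl group and so is the other.

The acetoxymethyl member and the 2-chlorophenyl member share the same amine borane on the left-hand side, with three hydrogens on B3, three on N4 and a formal charge on each of these two atoms. Beside it stands a ketone, with a carbon-oxygen double bond between C8 and O5 and a difluoromethyl group on C8. The right-hand side of each reaction holds two neutral molecules: a boron-nitrogen compound with two hydrogens on B3 and two on N4, and a secondary alcohol in which C8 bears the former H3 and O5 bears the former H4. H3-C8 forms and H4-O5 forms. B3-H3 is lost and H4-N4 is lost. C8-O5 drops to a single bond.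

The one group that changes is the remaining substituent on C8. In the acetoxymethyl member it is joined to C8 through its methylene carbon, which carries the ester oxygen. In the 2-chlorophenyl member it is joined to C8 through a ring carbon, and the chlorine sits on the neighbouring ring carbon. On both sides of each reaction, this group stands directly on C8, an atom whose bonds change.

Which member has the lower, that is the more negative, reaction energy is said only for differences above 1.0 kcal/mol; the structures of reactants and products were optimised once, at B3LYP-D3(BJ)/def2-SVP, and both levels use them; only the level changes; the reaction energies stay electronic and in the gas phase; both reaction energies are defined alike: the difference between the separate, relaxed molecules of the two sides, with the left-hand side subtracted.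

The acetoxymethyl member has a reaction energy of -30.6 kcal/mol at B3LYP-D3(BJ)/def2-SVP, the 2-chlorophenyl member one of -27.6 kcal/mol; the two differ by 3.0 kcal/mol, with the acetoxymethyl member the lower.

Taken at ωB97M-V/def2-TZVP, the reaction energy is -30.0 kcal/mol in the acetoxymethyl member's case and -30.0 kcal/mol in the 2-chlorophenyl member's; the two are the same to the tenth: too close to call.

Run the 2-chlorophenyl member's reaction forwards and the acetoxymethyl member's backwards, on paper: the energy of that exchange is the 2-chlorophenyl member's reaction energy less the acetoxymethyl member's.

Putting ωB97M-V/def2-TZVP in place of B3LYP-D3(BJ)/def2-SVP shifts the acetoxymethyl member's reaction energy by +0.6 kcal/mol and the 2-chlorophenyl member's by -2.4 kcal/mol: the difference goes from +3.0 kcal/mol to 0.0 kcal/mol, a change of 3.0 kcal/mol.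

Within the class (271 counted pairs from 249 reactions), one reaction energy shifts by 1.7 kcal/mol and a pair's difference by 0.5 kcal/mol (median sizes); in eight pairs out of ten the difference changes by 1.3 kcal/mol at most; a lower member is named at B3LYP-D3(BJ)/def2-SVP in 198 pairs; at ωB97M-V/def2-TZVP that member stays lower in 183, gives way in none, and the call is too close in 15; this pair is part of that count.

On a further pair from this class, no correction is applied: the difference at B3LYP-D3(BJ)/def2-SVP is taken over at ωB97M-V/def2-TZVP, and eight times out of ten that misses by 1.3 kcal/mol or less; the lower member stays the lower in 183 of 198 pairs that can be ranked; one reaction energy alone shifts by 1.7 kcal/mol in the median, at least double the 0.5 kcal/mol of a difference; the 1.3 kcal/mol reflects how the differences scatter, not how accurate either level is.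

For this pair the rule is off by 3.0 kcal/mol, a miss outside the 1.3 kcal/mol that covers eight pairs in ten; at B3LYP-D3(BJ)/def2-SVP the lower reaction energy belongs to the acetoxymethyl member; at ωB97M-V/def2-TZVP the call is too close.

How often such an estimate holds was counted on some computed cases of the class; for further cases it may hold less often.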